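Question: in the reaction `[CH3:6][OH:1].COC[C:8](c1ccco1)=[O:4]>>[CH2:6]=[O:1].COC[C@H:8](c1ccco1)[OH:4]`, which bonds change, and what correction does the barrier of this step carry?

As drawn, the left side holds two molecules. Methanol, `[CH3:6][OH:1]`, has C6 bearing three hydrogens, one of them H6, and O1 bearing H1, with a single bond joining C6 and O1. The other molecule, `COC[C:8](=[O:4])c1ccco1`, is a ketone. Its carbonyl carbon C8 is double-bonded to O4 and carries two groups: a furan ring, joined through the ring carbon next to the ring oxygen, and a methoxymethyl group, joined through its methylene carbon. The furan ring has five ring atoms, four carbons and one oxygen. Neither C8 nor O4 bears a hydrogen on this side.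

The step drawn here, read from left to right, is an uncatalysed transfer of two hydrogens from an alcohol to a carbonyl group.

Two bonds form and two break. H6 is the hydrogen on carbon: the H6-C6 bond breaks and the H6-C8 bond forms. H1 is the hydrogen on oxygen: the O1-H1 bond breaks and the H1-O4 bond forms. The C6-O1 bond rises to a double bond, and the C8-O4 bond drops to a single bond. The bonds of the furan ring and of the methoxymethyl group are drawn the same on both sides.

The right side holds formaldehyde, `[CH2:6]=[O:1]`, in which C6 keeps its two other hydrogens and has a double bond to O1, and the alcohol `COC[C@@H:8]([OH:4])c1ccco1`. In this alcohol C8 now bears the former H6 and a hydroxyl group made of O4 and the former H1, beside the furan ring and the methoxymethyl group, and it is drawn as a stereocentre of one configuration.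

Counted from the separated molecules; in this class two molecules meet at the saddle point; all at B3LYP-D3(BJ)/def2-SVP, geometries and harmonic frequencies too, as ideal gases at 298.15 K and 1 atm each. Added here are the changes in zero-point energy and thermal enthalpy and the entropy term, which is minus the temperature times the change in entropy. The barrier goes from 24.6 kcal/mol in electronic energy to 32.5 kcal/mol in free energy: by +7.9 kcal/mol. Two molecules become one unit at the saddle point, so free motion turns into vibration: the entropy term alone comes to +11.9 kcal/mol. In the 91 reactions counted for this class the median correction is +9.7 kcal/mol, four in five from +8.9 kcal/mol to +10.4 kcal/mol; here it lies under that range. A margin of 0.8 kcal/mol around the electronic barrier plus 9.7 kcal/mol took in at least four in five of these reactions: keep it for a further reaction. 24.6 kcal/mol plus 9.7 kcal/mol makes 34.3 kcal/mol; computed: 32.5 kcal/mol; the gap, 1.8 kcal/mol, lies outside the margin. B3LYP-D3(BJ)/def2-SVP puts this step's electronic barrier too low: on the same geometries ωB97M-V/def2-TZVP gives 32.9 kcal/mol.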